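What has to happen to the bonds in `CC(C)=[C:4](O)[C:3]([OH:8])=[CH2:7]>>[H]/[O+:8]=[C-:3]/[CH2:7][C:4](O)=C(C)C`, and what should I allow for the barrier of a next step of its kind?

C4-C7 has to be made and C4-C3 has to be broken. A class here gathers steps in which the same bonds change; in this step a carbon-carbon bond forms, a carbon-carbon bond breaks, a carbon-oxygen single bond becomes a double bond and a carbon-carbon double bond becomes a single bond; its fellow members are steps that start from one molecule, from a public data set, recomputed here. For the class it counts which bonds change and which of them share an atom, nothing else in the molecule; no member has more than 10 non-hydrogen atoms.

Let us read the reactant from its methylene end. It is an open-chain diene: C7 is a terminal methylene carbon, doubly bonded to C3. C3 bears the hydroxyl oxygen O8 and a single bond to C4. C4 bears a second hydroxyl group and a double bond to a carbon with two methyl groups. The bond that breaks is the single bond between the two hydroxyl-bearing carbons, and the new bond joins C4 to the methylene end of the other double bond. At the saddle point C3, C4 and C7 form a ring of three atoms, with O8 outside it. C3-C7 drops to a single bond and C3-O8 rises to a double bond. In the product, C7 is a methylene carbon linking C3 and C4. C3 bears only C7 and O8 and carries a formal negative charge, while O8 bears one hydrogen and a formal positive charge.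

Counted from the minimum at the reactant end of the path: electronic energies, gas phase, geometries from B3LYP-D3(BJ)/def2-SVP throughout. Between M06-2X/def2-TZVP and ωB97M-V/def2-TZVP this step's barrier moves by +0.1 kcal/mol: from 66.0 kcal/mol to 66.1 kcal/mol. Its class, 73 steps computed alike, has a median of -1.0 kcal/mol for that change, with eight of ten from -1.7 kcal/mol to 0.0 kcal/mol: this step lies over the upper end of that span. For a next step of this class computed alike, add the class's median to its barrier at M06-2X/def2-TZVP and allow 1.0 kcal/mol either way for the barrier at ωB97M-V/def2-TZVP: eight of ten or more of the counted steps lay inside. With nothing added this step's barriers at M06-2X/def2-TZVP and at ωB97M-V/def2-TZVP lie 0.1 kcal/mol apart; with the median added the sum reads 65.0 kcal/mol and misses by 1.1 kcal/mol: outside the allowance; here the barrier at M06-2X/def2-TZVP taken as it is lies nearer than the sum. The 73 steps counted include this step.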